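The reactant `C[C@@H:1]1C[N:8](O)[CH2:7][O:5]1` is a saturated five-membered ring that holds one oxygen, O5, and one nitrogen, N8. The methylene carbon C7 sits between these two atoms. C1 is a ring carbon that bears a methyl group and is bonded to O5. N8 carries a hydroxy group. One further ring methylene joins C1 to N8. The products are `[CH2:7]=[O:5]` and the three-membered ring `C[C@@H:1]1C[N:8]1O`. To get from one drawing to the other, C1-O5 breaks, C7-N8 breaks and C1-N8 forms, while C7-O5 rises to a double bond.

What would one say from the drawings alone? The forecaster reasoned that the lone pair on N8 acts as the nucleophile toward C1, so that C1-O5 would play the part of the leaving-group bond. It reasoned that C1 could carry some positive character with its methyl group, which should favour extensive cleavage of C1-O5 at the saddle point. The forecaster thought that C7-N8 would be only moderately stretched there. The opposite case should be the poorer one, in the forecaster's view, because it would leave an amide-like nitrogen beside an oxocarbenium carbon. For the barrier, the forecaster argued that N8 would have to displace O5 in a geometry unlike a clean backside attack. It reasoned that nothing in the surroundings would stabilise charge, and that the barrier should lie above an unfavourable reaction energy.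

The RGD1 data set gives the saddle point and the energies: electronic energies at B3LYP-D3/TZVP in the gas phase, each side as the set optimised it, each molecule on its own. Ours, on the set's geometries, are the bond orders (Wiberg, IAO basis) and the IAO charges, at B3LYP-D3(BJ)/def2-SVP. The set assigned the saddle point to this reaction with a trained classifier, and it reports no path followed from it at a DFT level.

The reacting atoms form a ring of four atoms at the saddle point, and the optimised structure there has C1-N8 at 2.02 Å and C1-O5 at 2.44 Å and C7-N8 at 1.54 Å at the transition state. For the bond to the departing oxygen, the forecast of 2.20 Å for C1-O5 is 0.24 Å shorter than the calculated value. The forecast of 1.65 Å for C7-N8 is 0.11 Å longer than the calculated value and counts as a hit.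

How far has each bond come? In terms of bond order, C1-O5 has made 69% of its change in bond order, and C7-N8 has made 19% of its change in bond order. The two breaking bonds can be set side by side: the blind forecast that C1-O5 would be further along than C7-N8 at the transition state holds: at the transition state, C1-O5 is further along than C7-N8. The new bond appears as C1-N8 with a bond order of 0.40 at the transition state, and at the transition state, C1-O5 is further along than C1-N8. The carbonyl bond in the making shows up as C7-O5 with a bond order of 1.23 at the transition state. Over the whole set, on average the three forming and breaking bonds stand at 43% of their change in bond order, and this is a central transition state.

Now the energies. The calculation finds a barrier above the reactant that comes to 74.5 kcal/mol. On this height, the blind forecast of 82.0 kcal/mol for the barrier lies 7.5 kcal/mol over the calculated value. Comparing the two sides yields a reaction energy that comes to 34.8 kcal/mol. For the back reaction there is a reverse barrier above the separate products that comes to 39.7 kcal/mol.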